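`[CH2:6]=[S+:9][O-:8].FC(F)(F)[C:5]#[CH:2]>>FC(F)(F)[C:5]1=[CH:2][CH2:6][S:9][O:8]1`

`[CH2:6]=[S+:9][O-:8].CC(=O)c1ccc([C:5]#[CH:2])cc1>>CC(=O)c1ccc([C:5]2=[CH:2][CH2:6][S:9][O:8]2)cc1`

As drawn, from left to right, either reaction is a 1,3-dipolar cycloaddition of a sulfine (a thiocarbonyl oxide) to an alkyne.

Both reactions have the same sulfine, `[CH2:6]=[S+:9][O-:8]`, in which the methylene carbon C6 is doubly bonded to S9, and S9, drawn with a positive charge, carries O8, drawn with a negative charge. Both also have a terminal alkyne unit, with C5 triply bonded to C2 and a hydrogen on C2. The bond changes are common to the two members: C6-C2 forms, joining the carbon end of the sulfine to the alkyne carbon that bears hydrogen, and O8-C5 forms, joining its oxygen end to the substituted alkyne carbon. C6-S9 drops to a single bond, C2-C5 is a triple bond in the alkyne and a double bond in the product, and no bond is drawn as breaking. The one group that is changed sits on C5, an atom that gains a bond. In the trifluoromethyl member it is a carbon carrying three fluorines; in the 4-acetylphenyl member it is a benzene ring bonded to C5, with an acetyl group at the para position of that ring. Each product holds a neutral ring of five atoms, O8, C5, C2, C6 and S9, with the group on C5.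

Either member's barrier starts from the separated molecules; the geometries come from B3LYP-D3(BJ)/def2-SVP for both levels; all barriers here are electronic energies in the gas phase; a gap is called only where it is larger than 1.0 kcal/mol.

At B3LYP-D3(BJ)/def2-SVP the calculation gives 10.3 kcal/mol for the trifluoromethyl member and 9.5 kcal/mol for the 4-acetylphenyl member; with 0.8 kcal/mol between the two, the barriers are too close to call.

At B3LYP-D3(BJ)/def2-TZVP, the trifluoromethyl member has a barrier of 17.5 kcal/mol and the 4-acetylphenyl member one of 14.8 kcal/mol, a gap of 2.7 kcal/mol with the 4-acetylphenyl member as the lower.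

With the change of level the trifluoromethyl member's barrier moves by +7.2 kcal/mol and the 4-acetylphenyl member's by +5.3 kcal/mol; taken as the 4-acetylphenyl member's barrier less the trifluoromethyl member's, the gap is -0.8 kcal/mol at B3LYP-D3(BJ)/def2-SVP and -2.7 kcal/mol at B3LYP-D3(BJ)/def2-TZVP, a move of 1.9 kcal/mol.

For the 562 pairs counted in this class, which 457 reactions make up, by size, the median move is 8.1 kcal/mol for a barrier and 0.6 kcal/mol for a gap, and eight gaps of ten move by 1.0 kcal/mol or less; among the 276 pairs with a called gap at B3LYP-D3(BJ)/def2-SVP the order is the same at B3LYP-D3(BJ)/def2-TZVP for 217, the other way round for none and too close to call for 59; the count holds this pair too.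

When a further pair of the class is taken up, the gap at B3LYP-D3(BJ)/def2-SVP stands for the gap at B3LYP-D3(BJ)/def2-TZVP, give or take 1.0 kcal/mol in eight cases of ten; the barriers themselves move at least twice as far: 8.1 kcal/mol in the median against 0.6 kcal/mol; these numbers are on the change of level alone, not on how true either level is.

For this pair the gap's move is 1.9 kcal/mol: beyond the 1.0 kcal/mol of eight in ten; the order of the two is too close to call at B3LYP-D3(BJ)/def2-SVP and called at B3LYP-D3(BJ)/def2-TZVP, with the 4-acetylphenyl member the lower.

How often such an estimate holds was counted on some computed cases of the class; for further cases it may hold less often.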